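This case is best read from the reactant end of the path, where two separate molecules stand. The diazo compound is `CC(=O)[CH:1]=[N+:2]=[N-:4]`. Its C1 carries one hydrogen and an acetyl group, and a double bond joins it to N2, which a second double bond joins to the terminal N4. The formal charges sit on the nitrogens, plus on N2 and minus on N4. The alkene is `CCO[CH:7]=[C:6](C)C`. Its double bond runs between C7, which carries a hydrogen and an ethoxy group, and C6, which carries two methyl groups.

The reaction as drawn is `CC(=O)[CH:1]=[N+:2]=[N-:4].CCO[CH:7]=[C:6](C)C>>CCO[C@H:7]1[C@@H:1](C(C)=O)[N:2]=[N:4][C:6]1(C)C`.

The step drawn here, read from left to right, is a 1,3-dipolar cycloaddition of a diazo compound to an alkene.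

In the drawn product, C1, N2, N4, C6 and C7 make up a five-membered ring. Two bonds form, C1-C7 and N4-C6. C1-N2 drops to a single bond, and C7-C6 drops to a single bond. N2 and N4 are joined by a double bond in both drawings, and the formal charges on these two atoms are gone from the product. C1 keeps its acetyl group and its hydrogen, C7 keeps its ethoxy group and its hydrogen, and C6 keeps both methyl groups, so each of these three carbons is a ring atom with four single bonds. The drawing also fixes a configuration at C1 and at C7.

The drawing leaves the energies along the way open, and the place of the transition state with them. Two conventions apply to what comes next. Energies are given in electronic energy at B3LYP-D3(BJ)/def2-SVP in the gas phase and a barrier is counted from the complex of the two partners, unless something else is named. Bond orders are Wiberg bond orders in the IAO basis and charges are IAO charges.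

How far apart do C1 and C7 stand on the climb, and N4 and C6? At 23% of the stretch of the path in which the bonds change, the electronic energy at B3LYP-D3(BJ)/def2-SVP in the gas phase is 22.2 kcal/mol above the complex of the two partners, with C1-C7 at 2.45 Å (bond order 0.17), N4-C6 at 2.28 Å (0.19).

Where does the transition state lie? 39% of the stretch of the path in which the bonds change lies before the transition state. The reacting atoms there form a ring of five atoms, and the carbonyl group on C1 is s-trans.

How far have the two forming bonds come at this saddle point? The two forming bonds have made 36% of their change in bond order at the transition state, on average: by that measure (under 40% early, over 60% late) it is early; where it lies on the way, in per cent of the stretch, is another measure.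

How high does the saddle point stand? The calculation finds a 25.0 kcal/mol barrier above the complex of the two partners, in electronic energy at B3LYP-D3(BJ)/def2-SVP in the gas phase. Beside it stands a 27.8 kcal/mol barrier above the complex of the two partners, in electronic energy at ωB97M-V/def2-TZVP//B3LYP-D3(BJ)/def2-SVP in the gas phase. The path has a single stage.

On the descent, the bonds to look at are again C1-C7 and N4-C6. At 75% of the stretch of the path in which the bonds change, the electronic energy at B3LYP-D3(BJ)/def2-SVP in the gas phase is 9.4 kcal/mol above the complex of the two partners, with C1-C7 at 1.91 Å (bond order 0.74), N4-C6 at 1.79 Å (0.76). The point at 75% of that stretch is not the path's end: its energy stands 24.4 kcal/mol above the minimum at the product end of the path. For the step, the calculation gives a reaction energy that comes to -15.0 kcal/mol between the minima at the two ends of the path, in electronic energy at B3LYP-D3(BJ)/def2-SVP in the gas phase. With the geometries unchanged, a better level, ωB97M-V/def2-TZVP, gives this step a reaction energy of -24.7 kcal/mol.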